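Let us start with what sits on the reacting atoms in the step on our board: `COC(OC)[C@@H:6](C)[OH:3].C[CH:7]=[O:4]>>COC(OC)[C:6](C)=[O:3].C[CH2:7][OH:4]`. Carbon C6 carries a methyl group, the hydroxyl oxygen O3, the hydrogen H6 and a neighbouring carbon that bears two methoxy groups. In the other molecule, C7 carries a methyl group and one hydrogen, and it is doubly bonded to O4. Reading across the arrow, we see H6-C6 and O3-H3 break, while H6-C7 and H3-O4 form. C6-O3 rises to a double bond, and C7-O4 drops to a single bond.

The step drawn here, read from left to right, is an uncatalysed transfer of two hydrogens from an alcohol to a carbonyl group.

What would someone standing here with only these structures say? The forecaster reasoned that no metal or acid would polarize the carbonyl group or loosen the hydroxyl proton. It reasoned that a hydride would have to reach an unactivated carbonyl carbon and that a strong oxygen-hydrogen bond would have to break with it. The methyl group on C7 should make the aldehyde slightly less electrophilic. The acetal carbon next to C6 should give no help to positive character at C6 as the hydride departs. The forecaster concluded that the barrier would stand above those of ordinary polar additions. For the whole step, the forecaster reasoned that a ketone carbonyl would be better stabilized by its two alkyl groups than an aldehyde carbonyl by its one. It expected the acetal group to trim that gain. It concluded that the step should still release energy.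

Now we turn to the saddle point, and we fix our convention first: unless something else is named, an energy here is an electronic energy at ωB97M-V/def2-TZVP on geometries from B3LYP-D3(BJ)/def2-SVP in the gas phase, and a barrier is counted from the separated molecules. The calculation gives a 28.1 kcal/mol barrier in electronic energy above the separated molecules at ωB97M-V/def2-TZVP//B3LYP-D3(BJ)/def2-SVP in the gas phase. The blind forecast of 38.0 kcal/mol for the barrier in electronic energy above the separated molecules at ωB97M-V/def2-TZVP//B3LYP-D3(BJ)/def2-SVP in the gas phase came out 9.9 kcal/mol too high.

That is one number for this saddle point, so let us walk along the kinds of energy. Zero-point energy comes next, and we write a 25.5 kcal/mol barrier in electronic energy with zero-point energy above the separated molecules at ωB97M-V/def2-TZVP//B3LYP-D3(BJ)/def2-SVP in the gas phase. For enthalpy, the board carries a 24.8 kcal/mol barrier in enthalpy above the separated molecules at ωB97M-V/def2-TZVP//B3LYP-D3(BJ)/def2-SVP in the gas phase. For free energy, we have a 37.7 kcal/mol barrier in free energy (harmonic, 1 atm) above the separated molecules at ωB97M-V/def2-TZVP//B3LYP-D3(BJ)/def2-SVP in the gas phase.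

The treatment of low modes after Grimme gives each vibration an entropy between that of a harmonic oscillator and that of a free rotor, closer to the rotor the softer the vibration, while zero-point energy and enthalpy stay harmonic. With that treatment we write a 38.3 kcal/mol barrier in free energy (low modes after Grimme, 1 atm) above the separated molecules at ωB97M-V/def2-TZVP//B3LYP-D3(BJ)/def2-SVP in the gas phase. Changing the standard state, we find a 35.8 kcal/mol barrier in free energy (harmonic, 1 M) above the separated molecules at ωB97M-V/def2-TZVP//B3LYP-D3(BJ)/def2-SVP in the gas phase. The same change with the low modes after Grimme yields a 36.4 kcal/mol barrier in free energy (low modes after Grimme, 1 M) above the separated molecules at ωB97M-V/def2-TZVP//B3LYP-D3(BJ)/def2-SVP in the gas phase.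

Where does the step lead?

We begin with a reaction energy of -2.2 kcal/mol in electronic energy between the minima at the two ends of the path at B3LYP-D3(BJ)/def2-SVP in the gas phase. We continue with a reaction energy of -1.5 kcal/mol in electronic energy between the minima at the two ends of the path at ωB97M-V/def2-TZVP//B3LYP-D3(BJ)/def2-SVP in the gas phase. We finish with a reaction energy of 1.2 kcal/mol in electronic energy between the separate, relaxed molecules of the two sides at ωB97M-V/def2-TZVP//B3LYP-D3(BJ)/def2-SVP in the gas phase. The blind forecast of -3.0 kcal/mol for the reaction energy in electronic energy between the separate, relaxed molecules of the two sides at ωB97M-V/def2-TZVP//B3LYP-D3(BJ)/def2-SVP in the gas phase came out 4.2 kcal/mol too low.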